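What has to happen to the bonds in `Fc1ccc([C:2]#[N+:9][O-:3])cc1.C[C:7]#[C:5]C(F)(F)F>>C[c:7]1[c:2](-c2ccc(F)cc2)[n:9][o:3][c:5]1C(F)(F)F`, and what do I allow for on the barrier of a next step of this class?

The bonds to be made are C2-C7 and O3-C5, and none has to be broken outright: no two atoms joined in the reactants are parted in the product. The step drawn here, read from left to right, is a 1,3-dipolar cycloaddition of a nitrile oxide to an alkyne. Let us take the two partners in turn. The nitrile oxide is `Fc1ccc([C:2]#[N+:9][O-:3])cc1`. Its C2 carries a benzene ring with a fluorine para to that carbon, and C2 is joined by a triple bond to N9, which has a positive formal charge. N9 in turn holds O3, which has a negative formal charge. The two ends of this chain, C2 and O3, are the atoms that react. The alkyne is `C[C:7]#[C:5]C(F)(F)F`. Its triple bond joins C7, which bears a methyl group, to C5, which bears a trifluoromethyl group. The two ends of the alkyne differ, and the drawing pairs them in one way: C2 bonds to C7, and O3 bonds to C5. C2-N9 drops to a double bond, and C7-C5 drops to a double bond too. The product `C[c:7]1[c:2](-c2ccc(F)cc2)[n:9][o:3][c:5]1C(F)(F)F` has a new five-membered ring of C2, C7, C5, O3 and N9 with no formal charges, in which C2 bears the fluorinated benzene ring, C7 the methyl group and C5 the trifluoromethyl group.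

Counted from the separated molecules: electronic energies, gas phase, geometries from B3LYP-D3(BJ)/def2-SVP throughout. Between B3LYP-D3(BJ)/def2-SVP and B3LYP-D3(BJ)/def2-TZVP this step's barrier moves by +2.8 kcal/mol: from 11.9 kcal/mol to 14.7 kcal/mol. In its class, 138 steps computed alike, the same change comes to +2.8 kcal/mol in the median and to between +2.1 kcal/mol and +3.7 kcal/mol in eight of ten: this step lies inside that span. What to allow for on a next step of this class computed alike: 0.9 kcal/mol around the barrier at B3LYP-D3(BJ)/def2-SVP with the class's median added, as in eight of ten or more of these steps. Left as it stands, this step's 11.9 kcal/mol at B3LYP-D3(BJ)/def2-SVP lies 2.8 kcal/mol from its barrier at B3LYP-D3(BJ)/def2-TZVP; once the median is added the distance is 0.0 kcal/mol (the sum: 14.7 kcal/mol): within the allowance. This step is one of the 138 steps counted.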